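`CCC[C:1](=[CH2:4])[CH2:5][B-:7](F)(F)[N+:6](C)=[CH2:3]>>CCC[C:1]([CH2:4][CH2:3][N:6](C)[B:7](F)F)=[CH2:5]` and `C[N+:6]([B-:7](F)(F)[CH2:5][C:1](c1cccc(C#N)c1)=[CH2:4])=[CH2:3]>>C[N:6]([B:7](F)F)[CH2:3][CH2:4][C:1](c1cccc(C#N)c1)=[CH2:5]`. Taken from left to right as drawn, each of the two reactions is a transfer of the allyl group from boron to the imine carbon within the adduct of an allylborane with an imine, over a ring of six, giving an aminoborane.

One group is all that separates the two structures: the propyl member has a propyl group on C1, and the 3-cyanophenyl member has a 3-cyanophenyl group on C1. On the left-hand side of both members stands a single molecule with a positive formal charge on N6 and a negative formal charge on B7. B7 carries two fluorines and the methylene carbon C5, and N6 carries a methyl group and the methylene carbon C3. On the right-hand side stands a single molecule with neither formal charge, and C3 and C4 form a two-carbon link from N6 to C1.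

Between the two sides, C4-C3 is the new bond and C5-B7 is lost. C1-C5 rises to a double bond, while C4-C1 and N6-C3 each drop to a single bond. The changed group sits on C1 on both sides, and C1 is itself an atom whose bonds change, standing at one end of C1-C5 and of C4-C1. In the propyl member, the chain is bonded to C1 through its end carbon. In the 3-cyanophenyl member, a ring carbon is bonded to C1, and the cyano group stands further off, at the meta position on the ring.

The same structures, those optimised at B3LYP-D3(BJ)/def2-SVP, are used at both levels; gas phase and electronic energy are common to the four reaction energies; for both members the reaction energy is taken between the reactant and the product, each at its lowest located minimum, right-hand side less left-hand side; lower means more negative or less positive, and a lower member is named only where the two differ by more than 1.0 kcal/mol. At M06-2X/def2-TZVP the propyl member shows a reaction energy of -25.1 kcal/mol, the 3-cyanophenyl member one of -24.0 kcal/mol: the propyl member is lower in reaction energy by 1.1 kcal/mol. For the reaction energy at ωB97M-V/def2-TZVP the calculation returns -24.6 kcal/mol for the propyl member and -23.8 kcal/mol for the 3-cyanophenyl member, 0.8 kcal/mol from each other: no lower member is named. Subtracting the propyl member's reaction energy from the 3-cyanophenyl member's gives the energy of a formal exchange: the 3-cyanophenyl member's reaction forwards, the propyl member's backwards. Putting ωB97M-V/def2-TZVP in place of M06-2X/def2-TZVP shifts the propyl member's reaction energy by +0.5 kcal/mol and the 3-cyanophenyl member's by +0.2 kcal/mol; that takes the difference from +1.1 kcal/mol to +0.8 kcal/mol: a change of 0.3 kcal/mol. For this class the count runs over 182 pairs, which draw on 134 reactions: this change of level shifts a reaction energy by 0.3 kcal/mol and the difference within a pair by 0.2 kcal/mol, median sizes; in eight pairs out of ten the difference changes by at most 0.3 kcal/mol; for the 128 pairs that can be ranked at M06-2X/def2-TZVP, the ranking at ωB97M-V/def2-TZVP is the same in 113, reversed in none and too close to call in 15; this pair is one of the pairs counted for the class. For one more pair from the class, no correction is applied: the difference at M06-2X/def2-TZVP is taken over at ωB97M-V/def2-TZVP, and eight times out of ten that misses by 0.3 kcal/mol or less; in 113 of the 128 ranked pairs the lower member stays the same; single reaction energies are shifted more, but less than twice as much: 0.3 kcal/mol against 0.2 kcal/mol in the median; what is measured is the change of level, not the error of either level. For this pair the rule is off by 0.3 kcal/mol, a miss within the 0.3 kcal/mol that covers eight pairs in ten; at M06-2X/def2-TZVP the lower reaction energy belongs to the propyl member; at ωB97M-V/def2-TZVP the call is too close.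

How often such an estimate holds was counted on some computed cases of the class; for further cases it may hold less often.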